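`C/[N:9]=[C:8](/C)C[CH2:4][CH:7]=O`

The bonds at stake are C4-C8, C7-N9, C4-C7 and C8-N9, all in the rearrangement `C/[N:9]=[C:8](/C)C[CH2:4][CH:7]=O>>C[N:9]([CH:7]=O)[C:8]1(C)C[CH2:4]1`. A carbon-carbon bond forms, a carbon-nitrogen bond forms, a carbon-carbon bond breaks and a carbon-nitrogen double bond becomes a single bond: this pattern the step shares with the other members of its class, steps that start from one molecule, all from a public data set, all recomputed alike. In the steps of one class the same bonds change and the same ones share an atom; the members have at most 10 non-hydrogen atoms. The reactant is an open chain that holds an imine and an aldehyde group, linked by two methylene groups. N9 carries a methyl group and is doubly bonded to C8. C8 carries a second methyl group and one of the two methylene groups, and that methylene is bonded to C4, the other one. C4 is bonded to C7, the aldehyde carbon, which bears one hydrogen and a doubly bonded oxygen. In the step, C4-C7 breaks and C7-N9 forms, moving the aldehyde carbon from C4 to N9. C4-C8 forms, and C8-N9 drops to a single bond. The reacting atoms C4, C7, N9 and C8 form a ring of four atoms at the saddle point. The product holds a new ring of three carbon atoms, made up of C4, C8 and the methylene group between them, and C8 now bears its methyl group and the nitrogen. N9 now bears the formyl group, its methyl group and C8. Both barriers are electronic energies in the gas phase, counted from the minimum at the reactant end of the path, on geometries from B3LYP-D3(BJ)/def2-SVP. This step's barrier is 68.4 kcal/mol at B3LYP-D3(BJ)/def2-SVP and 67.7 kcal/mol at ωB97M-V/def2-TZVP: it moves by -0.7 kcal/mol. For that change the class's median is -0.3 kcal/mol over 101 steps computed alike; eight of ten lie between -3.8 kcal/mol and +4.2 kcal/mol; this step lies inside that span. The class's median move, -0.3 kcal/mol, is small: what counts on a next step of this class computed alike is the allowance: the barrier at B3LYP-D3(BJ)/def2-SVP with the median added came within 4.5 kcal/mol of the barrier at ωB97M-V/def2-TZVP in eight of ten or more of these steps. This step's own barriers, 68.4 kcal/mol at B3LYP-D3(BJ)/def2-SVP and 67.7 kcal/mol at ωB97M-V/def2-TZVP, differ by 0.7 kcal/mol; the sum with the median, 68.1 kcal/mol, is 0.4 kcal/mol off, within the allowance. This step is itself among the 101 steps counted.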